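Start with what you can read off the drawings, before any number. Here is the azide, `COC[N:3]=[N+:9]=[N-:2]`, and here is the alkyne, `Fc1cccc([C:5]#[CH:7])c1`. Which groups sit on the atoms that will react? On the azide, N3 carries the methoxymethyl group, N9 is the central nitrogen, and N2 is the bare terminal nitrogen. On the alkyne, C5 carries the fluorophenyl ring, with the fluorine in the meta position, and C7 carries a hydrogen. So each molecule has one end with a substituent and one end without, and you can bring the two together in two ways.

What are those two ways? In the first, the substituted carbon goes to the substituted nitrogen: `COC[N:3]=[N+:9]=[N-:2].Fc1cccc([C:5]#[CH:7])c1>>COC[n:3]1[n:9][n:2][cH:7][c:5]1-c1cccc(F)c1`. Here N3-C5 and N2-C7 form, and the product is `COC[n:3]1[n:9][n:2][cH:7][c:5]1-c1cccc(F)c1`, with C5 and its ring next to N3. In the second, the substituted carbon goes to the terminal nitrogen: `COC[N:3]=[N+:9]=[N-:2].Fc1cccc([C:5]#[CH:7])c1>>COC[n:3]1[n:9][n:2][c:5](-c2cccc(F)c2)[cH:7]1`. Now N3-C7 and N2-C5 form, and the product is `COC[n:3]1[cH:7][c:5](-c2cccc(F)c2)[n:2][n:9]1`, with C7 and its hydrogen next to N3. Both products hold a five-membered ring of three nitrogens and two carbons.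

What would you expect from these drawings alone? The forecaster reasoned that the orbital pairings of the two orientations would roughly cancel. The forecaster judged that the meeting of the two substituents would tip the balance. On the substituted carbon at substituted nitrogen path, the ring on C5 would have to come up to N3 and its methoxymethyl group. The forecaster thought that these two groups would get in each other's way. On the other path, the ring should sit beside bare N2, and the methoxymethyl group should face the hydrogen on C7. The forecaster expected that the substituted carbon at terminal nitrogen path would have the lower barrier, and it guessed a definite gap between the two paths.

What follows is electronic energy at ωB97M-V/def2-TZVP on geometries from B3LYP-D3(BJ)/def2-SVP in the gas phase, with each barrier counted from the separated molecules, wherever nothing else is named. The blind forecast that the substituted carbon at terminal nitrogen path would have the lower barrier does not hold: the barrier in electronic energy above the separated molecules at ωB97M-V/def2-TZVP//B3LYP-D3(BJ)/def2-SVP in the gas phase on the substituted carbon at substituted nitrogen path, 17.7 kcal/mol, is lower than that on the substituted carbon at terminal nitrogen path, 20.0 kcal/mol. As for the size of that gap, the blind forecast of 2.0 kcal/mol for the gap by which the substituted carbon at terminal nitrogen path would lie below the other, both barriers taken in electronic energy above the separated molecules at ωB97M-V/def2-TZVP//B3LYP-D3(BJ)/def2-SVP in the gas phase, came out 4.3 kcal/mol too large.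

Now follow each path to its saddle point, and keep your eye on the two forming bonds. Bond orders are Wiberg bond orders in the IAO basis, at B3LYP-D3(BJ)/def2-SVP. Take the substituted carbon at substituted nitrogen path first, where the reacting atoms form a ring of five atoms at the transition state. N2-C7 at the transition state of the substituted carbon at substituted nitrogen path, 2.12 Å, is shorter than N3-C5, 2.24 Å. How far has each bond come? N2-C7 and N3-C5 are about equally far along at the transition state of the substituted carbon at substituted nitrogen path.

Now turn to the other path, and notice that C7 meets N2 on one path and N3 on the other. N3-C7 at the transition state of the substituted carbon at terminal nitrogen path, 2.14 Å, is shorter than N2-C5, 2.27 Å. Ask the same question of these two bonds. At the transition state of the substituted carbon at terminal nitrogen path, N3-C7 and N2-C5 are about equally far along.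

Where does that leave the fork? The substituted carbon at substituted nitrogen path is favoured over the substituted carbon at terminal nitrogen path, of the paths computed. Side by side, the barrier in electronic energy above the separated molecules at ωB97M-V/def2-TZVP//B3LYP-D3(BJ)/def2-SVP in the gas phase of the substituted carbon at substituted nitrogen path lies 2.3 kcal/mol below that of the substituted carbon at terminal nitrogen path.

How do the two transition states compare? Where does each one sit along its path? The transition state is early in both paths. And the progress of the forming bonds? The two paths are about the same in the mean share of their change in bond order that the two forming bonds have made and the synchronicity, all at the transition state. What about the two products? The reaction energy in electronic energy between the separate, relaxed molecules of the two sides at ωB97M-V/def2-TZVP//B3LYP-D3(BJ)/def2-SVP in the gas phase on the substituted carbon at terminal nitrogen path, -75.4 kcal/mol, and that on the substituted carbon at substituted nitrogen path, -74.9 kcal/mol, are about the same. And how do the two barriers look at the level of the geometries? The barrier in electronic energy above the separated molecules at B3LYP-D3(BJ)/def2-SVP in the gas phase on the substituted carbon at terminal nitrogen path, 14.4 kcal/mol, is higher than that on the substituted carbon at substituted nitrogen path, 11.9 kcal/mol.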